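Student: How high is the barrier for this cycloaddition, and how does the number depend on the level that is quoted with it?

Tutor: Let us begin with the two molecules as drawn. The diene `F/[CH:5]=[CH:8]/[CH:2]=[CH2:4]` has four carbon atoms in a chain, C5, C8, C2 and C4. C5 bears a fluorine atom, while C4 is a plain methylene end. The other molecule, `O=C/[CH:1]=[CH:9]/Cl`, has one carbon-carbon double bond, C1-C9. C1 is joined to the aldehyde group and C9 bears a chlorine atom.

The product `O=C[C@H:1]1[CH2:4][CH:2]=[CH:8][C@@H:5](F)[C@@H:9]1Cl` tells us what has to happen. Two bonds form: C4-C1 is a new bond, and C5-C9 is a new bond. C2-C8 rises to a double bond. C4-C2 drops to a single bond, C8-C5 drops to a single bond, and C1-C9 drops to a single bond. In the product the fluorine-bearing carbon is thus the neighbour of the chlorine-bearing one, and the methylene carbon is the neighbour of the carbon that carries the aldehyde group. At the saddle point the reacting atoms form a ring of six atoms; the diene is s-cis and the approach is endo.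

Now to your question. The saddle point and the minima on both sides were optimised at B3LYP-D3(BJ)/def2-SVP, and the other levels are single points on those geometries. Before any energy, the convention: the level is B3LYP-D3(BJ)/def2-SVP in the gas phase and the energies are given in electronic energy, unless something else is named; a barrier is counted from the separated molecules.

What does a change of level do to the barrier of this step? The calculation has two answers to give. Going from B3LYP-D3(BJ)/def2-SVP to ωB97M-V/def2-TZVP//B3LYP-D3(BJ)/def2-SVP, in electronic energy in the gas phase, raises the barrier, counted from the separated molecules, by 6.7 kcal/mol. Going from B3LYP-D3(BJ)/def2-SVP to ωB97X-D/6-311+G(d,p)//B3LYP-D3(BJ)/def2-SVP, in electronic energy in the gas phase, raises the barrier, counted from the separated molecules, by 7.0 kcal/mol.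

And how high is the barrier itself in each case? As computed, on the geometries optimised at B3LYP-D3(BJ)/def2-SVP, the saddle point's and those of the minima on both sides, the barrier in electronic energy above the separated molecules in the gas phase comes to 11.4 kcal/mol at B3LYP-D3(BJ)/def2-SVP, 18.0 kcal/mol at ωB97M-V/def2-TZVP and 18.3 kcal/mol at ωB97X-D/6-311+G(d,p).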